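Question: for the cycloaddition `Br[C:8]([CH:4]=[CH2:6])=[CH2:2].O=C1C=CC(=O)[CH:9]=[C:7]1F>>O=C1C=CC(=O)[C@@H:9]2[CH2:6][CH:4]=[C:8](Br)[CH2:2][C@:7]12F`, how high is the barrier at each of the levels applied to one set of optimised structures, and how large is each shift against the level of the geometries?

At the saddle point the reacting atoms C6, C4, C8, C2, C7 and C9 make up a ring of six atoms, and the approach is exo. Four of these atoms come from the diene `Br[C:8]([CH:4]=[CH2:6])=[CH2:2]`, which carries bromine on C8. The other two come from the quinone `O=C1C=CC(=O)[CH:9]=[C:7]1F`, which carries fluorine on C7 and a hydrogen on C9. Reading reactants against the product `O=C1C=CC(=O)[C@@H:9]2[CH2:6][CH:4]=[C:8](Br)[CH2:2][C@:7]12F`, two bonds form. C6-C9 is a new bond between the unsubstituted end of the diene and the ring carbon that bears hydrogen. C2-C7 is a new bond between the methylene end next to C8 and the carbon that bears fluorine. Inside the diene, C6-C4 drops to a single bond and C8-C2 drops to a single bond, while C4-C8 rises to a double bond. In the quinone, C9-C7 drops to a single bond. The other carbon-carbon double bond of the quinone and both carbonyl groups are drawn the same on both sides.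

The saddle point and the minima on both sides were optimised at B3LYP-D3(BJ)/def2-SVP; every other level is a single point on those structures. What remains open is this: how high is the barrier at each level, how much energy does the step release at each, and by how much does each level differ from the level of the geometries?

A convention comes first: unless something else is named, an energy here is an electronic energy at B3LYP-D3(BJ)/def2-SVP in the gas phase, and a barrier is counted from the separated molecules.

For the barriers, on the geometries optimised at B3LYP-D3(BJ)/def2-SVP, the saddle point's and those of the minima on both sides, the barrier in electronic energy above the separated molecules in the gas phase comes to 12.1 kcal/mol at B3LYP-D3(BJ)/def2-SVP, 22.4 kcal/mol at B3LYP/6-31G(d), 17.8 kcal/mol at M06-2X/def2-TZVP, 12.9 kcal/mol at PBE0-D3(BJ)/def2-TZVP and 19.8 kcal/mol at ωB97X-D/def2-TZVP.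

Now the reaction energies. The level of the geometries yields a reaction energy of -44.8 kcal/mol in electronic energy between the separate, relaxed molecules of the two sides at B3LYP-D3(BJ)/def2-SVP in the gas phase. The second level in the series has a reaction energy of -34.8 kcal/mol in electronic energy between the separate, relaxed molecules of the two sides at B3LYP/6-31G(d)//B3LYP-D3(BJ)/def2-SVP in the gas phase. Next comes a reaction energy of -44.0 kcal/mol in electronic energy between the separate, relaxed molecules of the two sides at M06-2X/def2-TZVP//B3LYP-D3(BJ)/def2-SVP in the gas phase. The fourth entry is a reaction energy of -47.6 kcal/mol in electronic energy between the separate, relaxed molecules of the two sides at PBE0-D3(BJ)/def2-TZVP//B3LYP-D3(BJ)/def2-SVP in the gas phase. The series closes with a reaction energy of -45.0 kcal/mol in electronic energy between the separate, relaxed molecules of the two sides at ωB97X-D/def2-TZVP//B3LYP-D3(BJ)/def2-SVP in the gas phase.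

The shifts of the barrier are taken in the same order of levels. Going from B3LYP-D3(BJ)/def2-SVP to B3LYP/6-31G(d)//B3LYP-D3(BJ)/def2-SVP, in electronic energy in the gas phase, raises the barrier, counted from the separated molecules, by 10.3 kcal/mol. Going from B3LYP-D3(BJ)/def2-SVP to M06-2X/def2-TZVP//B3LYP-D3(BJ)/def2-SVP, in electronic energy in the gas phase, raises the barrier, counted from the separated molecules, by 5.8 kcal/mol. Going from B3LYP-D3(BJ)/def2-SVP to PBE0-D3(BJ)/def2-TZVP//B3LYP-D3(BJ)/def2-SVP, in electronic energy in the gas phase, moves the barrier, counted from the separated molecules, by 0.8 kcal/mol, which counts as about the same. Going from B3LYP-D3(BJ)/def2-SVP to ωB97X-D/def2-TZVP//B3LYP-D3(BJ)/def2-SVP, in electronic energy in the gas phase, raises the barrier, counted from the separated molecules, by 7.7 kcal/mol.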